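Notes to self on this cycloaddition, starting from the drawings. `O=S(=O)(c1ccccc1)[N:9]=[N+:7]=[N-:5]` is a sulfonyl azide: N9 bears the phenylsulfonyl group, N7 is the middle nitrogen and N5 is the bare end. `C[C:2]([N+](=O)[O-])=[CH2:6]` is a nitroalkene: C2 bears a methyl group and a nitro group, and C6 is a plain methylene end. So each partner has one substituted end and one unsubstituted end, and the two can be laid onto each other in two ways.

One way is the substituted carbon at terminal nitrogen path, `O=S(=O)(c1ccccc1)[N:9]=[N+:7]=[N-:5].C[C:2]([N+](=O)[O-])=[CH2:6]>>C[C@:2]1([N+](=O)[O-])[N:5]=[N:7][N:9](S(=O)(=O)c2ccccc2)[CH2:6]1`. There N9-C6 forms and N5-C2 forms, and the sulfonyl-bearing N9 ends up bonded to the methylene carbon. The other way is the substituted carbon at substituted nitrogen path, `O=S(=O)(c1ccccc1)[N:9]=[N+:7]=[N-:5].C[C:2]([N+](=O)[O-])=[CH2:6]>>C[C@:2]1([N+](=O)[O-])[N:9](S(=O)(=O)c2ccccc2)[N:7]=[N:5][CH2:6]1`. There N9-C2 forms and N5-C6 forms, and the sulfonyl-bearing N9 ends up bonded to the carbon with the methyl and nitro groups. On both paths C2-C6 and N7-N9 drop to single bonds, and the product has a ring of five atoms.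

The forecaster reasoned that the filled orbital of the azide against the empty orbital of the nitroalkene would be the decisive interaction. It reasoned that the sulfonyl group would pull density away from N9 and, mistakenly, that this would leave the filled orbital mostly on N5; in an azide that orbital is largest on the substituted nitrogen, here N9. It expected the empty orbital to be weighted heavily on C6. The forecaster argued that C2 would be the wrong partner for a nucleophile. From its premise about N5, the forecaster thought that N5 reaching toward C6 would be the favourable start, with N9 joining C2 to close the ring. The forecaster expected that the substituted carbon at substituted nitrogen path would have the lower barrier, and that the electronic match would set the size of the gap to the other path.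

Unless something else is named, an energy here is an electronic energy at ωB97M-V/def2-TZVP on geometries from B3LYP-D3(BJ)/def2-SVP in the gas phase, and a barrier is counted from the separated molecules. The blind forecast that the substituted carbon at substituted nitrogen path would have the lower barrier does not hold: the barrier in electronic energy above the separated molecules at ωB97M-V/def2-TZVP//B3LYP-D3(BJ)/def2-SVP in the gas phase on the substituted carbon at substituted nitrogen path, 18.6 kcal/mol, is higher than that on the substituted carbon at terminal nitrogen path, 17.2 kcal/mol. As for the size of the gap, the blind forecast of 5.0 kcal/mol for the gap by which the substituted carbon at substituted nitrogen path would lie below the other, both barriers taken in electronic energy above the separated molecules at ωB97M-V/def2-TZVP//B3LYP-D3(BJ)/def2-SVP in the gas phase, came out 6.4 kcal/mol too large.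

In the calculation itself, the barrier in electronic energy above the separated molecules at ωB97M-V/def2-TZVP//B3LYP-D3(BJ)/def2-SVP in the gas phase of the substituted carbon at terminal nitrogen path lies 1.4 kcal/mol below that of the substituted carbon at substituted nitrogen path, and the substituted carbon at terminal nitrogen path is favoured over the substituted carbon at substituted nitrogen path, of the paths computed. The levels tried split between the two paths; this verdict is the one at ωB97M-V/def2-TZVP. Back at the geometry level, the barrier in electronic energy above the separated molecules at B3LYP-D3(BJ)/def2-SVP in the gas phase on the substituted carbon at substituted nitrogen path, 10.2 kcal/mol, and that on the substituted carbon at terminal nitrogen path, 10.7 kcal/mol, are about the same. For the two ring products, the reaction energy in electronic energy between the separate, relaxed molecules of the two sides at ωB97M-V/def2-TZVP//B3LYP-D3(BJ)/def2-SVP in the gas phase on the substituted carbon at substituted nitrogen path, -29.4 kcal/mol, is lower than that on the substituted carbon at terminal nitrogen path, -28.3 kcal/mol.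

Next come the saddle points themselves, where both paths build a ring of five reacting atoms. By bond order is meant the Wiberg bond order in the IAO basis, by charge the IAO charge, at B3LYP-D3(BJ)/def2-SVP. The transition state is early in both paths, and the two paths are about the same in the mean share of their change in bond order that the two forming bonds have made, the charge on N5 and the synchronicity, all at the transition state.

What remains to compare is where the charge sits on the reacting atoms. The alkene carbons carry a charge of 0.03 e on C2 at the transition state of the substituted carbon at terminal nitrogen path and a charge of -0.22 e on C6. Across the fork come a charge of 0.11 e on C2 at the transition state of the substituted carbon at substituted nitrogen path and a charge of -0.28 e on C6. On N9, the atom that bears the sulfonyl group, the charge on N9 at the transition state of the substituted carbon at substituted nitrogen path, -0.45 e, is more negative than that at the transition state of the substituted carbon at terminal nitrogen path, -0.41 e.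

Does the charge on N9 at the transition state go along with the barrier in this pair?

In this pair the lower barrier in electronic energy above the separated molecules at ωB97M-V/def2-TZVP//B3LYP-D3(BJ)/def2-SVP in the gas phase goes with the less negative charge on N9 at the transition state.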